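`COC(=O)c1ccc([CH2:7][CH2:5][O:9][CH:4]=[O:1])cc1>>COC(=O)c1ccc([CH:7]=[CH2:5])cc1.[O:9]=[CH:4][OH:1]`

`CC(C)C[CH2:7][CH2:5][O:9][CH:4]=[O:1]>>CC(C)C[CH:7]=[CH2:5].[O:9]=[CH:4][OH:1]`

As drawn, from left to right, either reaction is an ester pyrolysis (syn elimination of an acid from a carboxylic or carbonic ester).

The single change between the two structures is the group on C7: the 4-(methoxycarbonyl)phenyl member carries a benzene ring there, with a methoxycarbonyl group at the ring position para to C7, and the isobutyl member carries an isobutyl group. Each reactant is a formate ester: C4 is the formyl carbon, O1 its carbonyl oxygen and O9 the ester oxygen. O9 is bonded to the methylene carbon C5, which is bonded in turn to C7, a methylene carbon that bears H7. In both reactions the H7-O1 bond forms, and the H7-C7 and C5-O9 bonds break. C7-C5 rises to a double bond, O9-C4 rises to a double bond, and C4-O1 drops to a single bond. The reacting atoms C7, H7, O1, C4, O9 and C5 form a ring of six atoms at the transition state. The changed group is bonded directly to C7, an atom that loses its bond to H7. The branching carbon of the isobutyl group has one methylene carbon between it and C7. Both reactions give formic acid, in which O9 is the carbonyl oxygen on C4 and the former H7 is bonded to O1. The alkene product of the 4-(methoxycarbonyl)phenyl member is a styrene with the methoxycarbonyl group para to the vinyl group; that of the isobutyl member is a terminal alkene with the isobutyl group on C7.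

Gaps of 1.0 kcal/mol or less are left uncalled; one set of geometries, from the gas phase, serves both media; electronic energy and the level B3LYP-D3(BJ)/def2-SVP hold for every barrier here; both members' barriers are counted from the reactant at its lowest located minimum. In the gas phase the barrier is 45.1 kcal/mol for the 4-(methoxycarbonyl)phenyl member and 49.1 kcal/mol for the isobutyl member, a gap of 4.0 kcal/mol with the 4-(methoxycarbonyl)phenyl member as the lower. The 4-(methoxycarbonyl)phenyl member's barrier stands at 45.1 kcal/mol and the isobutyl member's at 48.2 kcal/mol in a conductor-like polarizable continuum model of acetonitrile; the gap is 3.1 kcal/mol, and the lower barrier is the 4-(methoxycarbonyl)phenyl member's. The 4-(methoxycarbonyl)phenyl member's barrier moves by 0.0 kcal/mol from the gas phase to the conductor-like model of acetonitrile, the isobutyl member's by -0.9 kcal/mol; taken as the isobutyl member's barrier less the 4-(methoxycarbonyl)phenyl member's, the gap is +4.0 kcal/mol in the gas phase and +3.1 kcal/mol in the conductor-like model of acetonitrile, a move of 0.9 kcal/mol. For the 157 pairs counted in this class, which 169 reactions make up, barriers move by 0.6 kcal/mol in the median, gaps by 0.6 kcal/mol, each taken without its sign; in eight of ten pairs the gap moves by 1.4 kcal/mol at most; 105 of the pairs have a gap that is called in the gas phase: in the conductor-like model of acetonitrile the order is kept in 99 of these, turned round in none and too close to call in 6; the count holds this pair too. When a further pair of the class is taken up, the gap in the gas phase carries over to the conductor-like model of acetonitrile as it is, within 1.4 kcal/mol in eight cases of ten; a barrier by itself moves by 0.6 kcal/mol in the median, no further than a gap (0.6 kcal/mol); these numbers are on the change of medium alone, not on how true the continuum model is. This pair's own move of the gap, 0.9 kcal/mol, lies within the 1.4 kcal/mol of eight in ten; and the order stands: the lower barrier is the 4-(methoxycarbonyl)phenyl member's in the gas phase and in the conductor-like model of acetonitrile.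

How often such an estimate holds was counted on some computed cases of the class; for further cases it may hold less often.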